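Rings first: in each of your molecules a single bond joins one aromatic ring to another, and your question concerns the turn about that bond.

In each the step is a rotation around the bond that joins two aromatic rings, through the plane.

Compound P, `CC1(C)C=C(c2cc3n(-c4c(Cl)cccc4Cl)c(=O)cc[c:7]3[c:4](-[c:2]3[c:5]([Cl:1])cc(F)c[cH:6]3)[cH:3]2)CC(C)(C)N1`, has a phenyl ring carrying chlorine and fluorine, bonded through C2-C4 to the benzene ring of a fused pyridone system. A dichlorophenyl group sits on the pyridone nitrogen, and a tetrahydropyridine ring hangs from the carbon bonded to C3.

Behind both geometries and energies stands a neural network potential, OrbMol v2.

C5 and C6 lie in the halogen-bearing ring, while C3 and C7 flank C4 in the fused system. Of the four atoms beside the axis of compound P, C5 bears a chlorine, C6 bears a hydrogen, C7 belongs to a fused ring and C3 bears a hydrogen.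

Compound Q, `Cc1cc(C(=O)O)c([S:9][c:14]2nc[cH:16][n:15]2-[c:12]2[c:11](Cl)cc(Cl)c[cH:13]2)nc1C#N`, joins an imidazole ring through its nitrogen N15 to C12 of a dichlorophenyl ring. The sulfur S9 on C14 leads on to a pyridine ring with methyl, cyano and carboxylic acid groups. C16 and C14 belong to the imidazole, C13 and C11 to the benzene ring. Next to the axis of compound Q, C16 bears a hydrogen, C14 bears a sulfur substituent, C13 bears a hydrogen and C11 bears a chlorine.

Compound R, `Cn1c[c:22]([C@H:17](c2ccccc2)N2C=CNC2)[c:24](-[c:25]2[cH:20]cc(Cl)c[c:23]2[Cl:19])[cH:21]1`, has a pyrrole ring with a methyl group on its nitrogen, bonded through C24 to C25 of a dichlorophenyl ring. C17 on C22 holds a phenyl ring and the nitrogen of a dihydroimidazole ring. C22 and C21 belong to the pyrrole, C23 and C20 to the benzene ring. Around C25-C24 of compound R, C22 bears a branched alkyl carbon, C21 bears a hydrogen, C23 bears a chlorine and C20 bears a hydrogen.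

The molecules differ in more than the groups beside the axis.

How do the barriers rank?

Barriers start from the starting form, as gas-phase electronic energy.

The calculation finds a 7.5 kcal/mol barrier for compound R and a saddle point 15.1 kcal/mol above the start for compound Q. The list ends with a saddle point 23.3 kcal/mol above the start for compound P.

Each barrier comes from one starting conformer only.

Now watch the ring edges during each turn, beginning with the pyrrole. Going through the plane brings C23 of compound R past C21 and C20 past C22. The angle between the two ring planes of compound R moves from about 60° through 2° at the transition state to about 60°. A turn about C22-C17 of compound R comes with the motion. On the edge where C23 of compound R faces C21, the closest contact at the saddle point is Cl19···H21 at 2.40 Å. The end of compound R lies 2.3 kcal/mol above the start.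

Follow the imidazole next. Going through the plane brings C14 of compound Q past C13 and C16 past C11. The twist of one ring against the other of compound Q is about 70° before the turn, 2° in the transition state and about 60° after the turn. At the transition state, where C14 of compound Q meets C13, S9···H13 is down to 2.31 Å. The end minus the start of compound Q comes to 0.9 kcal/mol, and the two count as level.

Finish with the fused system. In the flat form of compound P C5 lines up with C3, and C6 with C7. The angle between the two ring planes of compound P goes from about 70° before the turn to 11° in the transition structure and to about 80° after the turn. On the edge where C5 of compound P faces C3, the closest contact at the saddle point is Cl1···H3 at 2.29 Å. End minus start of compound P is 0.1 kcal/mol, too little to call one the lower.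

The potential was trained to match ωB97M-V with def2-TZVPD.

Your question now has its answer.

The barriers rise in the order compound R, compound Q, compound P.

Each figure belongs to the path described above.

Each molecule has a single located transition state here, and more may exist.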